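The problem: for the ring closure `C[C:1](=[CH2:8])/[CH:6]=[CH:9]/N>>C[C:1]1=[CH:6][C@H:9](N)[CH2:8]1`, how high is the barrier above the reactant, and what is the C9-C8 distance at the transition state? The answer is wanted in the following convention. The RGD1 data set gives the saddle point and the energies: electronic energies at B3LYP-D3/TZVP in the gas phase, each side as the set optimised it. Ours, on the set's geometries, are the bond orders (Wiberg, IAO basis) and the IAO charges, at B3LYP-D3(BJ)/def2-SVP. The set assigned the saddle point to this reaction with a trained classifier, and it reports no path followed from it at a DFT level.

What has to be known before anything else? Which atoms bond. In the reactant, `[CH2:8]=[C:1](C)/[CH:6]=[CH:9]/N`, C8 and C9 are the two outer carbons of a chain of four, with C1 and C6 between them; a methyl group sits on C1 and an amino group on C9. In the product, `C[C:1]1=[CH:6][C@H:9](N)[CH2:8]1`, C9-C8 forms as a new bond. C1-C8 drops to a single bond, C1-C6 rises to a double bond, and C6-C9 drops to a single bond. The reacting atoms make a ring of four at the transition state.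

How high should the climb be? The forecaster reasoned that the diene gives up its conjugation while it builds a small ring, so that the barrier should be high. It thought that the amino group, pointing outward, would stabilise the transition state. The forecaster judged that this gain would roughly offset the enamine conjugation given up, so the barrier should come out only slightly below that of the unsubstituted diene. The methyl group was expected to matter little.

How long should the new bond be at the top? The forecaster assumed the usual range for such closures and expected the outward amino group to shift the transition state somewhat toward the ring.

Now the energies. The calculation finds a 39.2 kcal/mol barrier above the reactant. On that height, the blind forecast of 41.0 kcal/mol for the barrier was 1.8 kcal/mol too high, which counts as a hit. What stands on the other side? The closure has a reaction energy that comes to 18.0 kcal/mol. The way back meets a reverse barrier of 21.2 kcal/mol above the product.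

Where do the two ends stand at the top? The optimised saddle point has a C9-C8 distance of 2.14 Å at the transition state, and C9-C8 stands at 54% of its change in bond order. The forecast of 2.12 Å for C9-C8 was 0.02 Å too short, which counts as a hit.

The answer: a barrier of 39.2 kcal/mol above the reactant at B3LYP-D3/TZVP; C9-C8 at 2.14 Å at the transition state.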